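`C/[C:9]([CH3:4])=[C:5](\C)[N-:8][N+:3]#[C:2]c1cccc([N+](=O)[O-])c1`

How high is the saddle point that carries H4 from C4 to C2? I start from the drawing. The reaction is `C/[C:9]([CH3:4])=[C:5](\C)[N-:8][N+:3]#[C:2]c1cccc([N+](=O)[O-])c1>>C[C:9](=[CH2:4])/[C:5](C)=[N:8]\[N:3]=[CH:2]\c1cccc([N+](=O)[O-])c1`. As drawn, from left to right, this step is a [1,6] shift of hydrogen from a methyl group, cis to the dipole on the far carbon of the vinyl group, to the nitrile carbon of an N-vinyl nitrile imine, giving an azine. This shift is one of two rival steps of this nitrile imine, and this calculation does not show it to beat the other, ring closure to a 4H-pyrazole.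

Now I read the atoms one by one. H4 stands on C4, a methyl carbon attached to C9. C9 is double-bonded to C5. C5 carries a methyl group and N8. N8 is joined to N3, and N3 is triple-bonded to C2. C2 carries a benzene ring with a nitro group.

I list the changes. H4-C2 forms. H4-C4 breaks. C4-C9 rises to a double bond. C9-C5 drops to a single bond. C5-N8 rises to a double bond. N3-C2 goes from a triple bond to a double bond, as drawn.

I settle the terms next. The bond orders are of Wiberg's kind, in the IAO basis and the charges are IAO charges, at B3LYP-D3(BJ)/def2-SVP.

I begin with the moving hydrogen. What are its two end distances? The reactant has H4-C4 measuring 1.11 Å at the reactant end of the path. The other end has H4-C2 measuring 1.10 Å at the product end of the path.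

Where does H4 stand at the saddle point? The optimised structure has 1.41 Å for H4-C2 and 1.32 Å for H4-C4 at the transition state.

Which of the two bonds has come further? H4-C4 has made 45% of its change in bond order, and H4-C2 has made 43% of its change in bond order. At the transition state, H4-C4 and H4-C2 are about equally far along.

What charge does H4 carry as it moves? I compare two points: 0.13 e on H4 at the reactant end of the path and 0.12 e on H4 at the transition state.

Where does this saddle point lie between the two ends? The saddle point is central, and along the path the bonds change in one stage.

Now I turn to the height. The level is PBE0-D3(BJ)/def2-TZVP//B3LYP-D3(BJ)/def2-SVP in the gas phase, the energies are given in enthalpy and a barrier is counted from the minimum at the reactant end of the path, unless something else is named. The calculation gives a barrier that comes to 14.7 kcal/mol in enthalpy above the minimum at the reactant end of the path at PBE0-D3(BJ)/def2-TZVP//B3LYP-D3(BJ)/def2-SVP in the gas phase.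

Where does the step end? The computed answer is a reaction energy of -26.3 kcal/mol in enthalpy between the minima at the two ends of the path at PBE0-D3(BJ)/def2-TZVP//B3LYP-D3(BJ)/def2-SVP in the gas phase. For steps of this kind the more reliable ωB97M-V/def2-TZVP puts the reaction energy about 6 kcal/mol lower than PBE0-D3(BJ)/def2-TZVP does, which would make it about -32 kcal/mol in enthalpy for this step.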